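`FC(F)(F)c1cccc(-[c:9]2[n:2][n:10][cH:3][n:8][n:1]2)c1.C[C:4]#[CH:11]>>C[C:4]1=[CH:11][C@:9]2(c3cccc(C(F)(F)F)c3)[N:2]=[N:10][C@H:3]1[N:8]=[N:1]2`

`FC(F)(F)c1cccc(-[c:9]2[n:2][n:10][cH:3][n:8][n:1]2)c1.[CH:11]#[CH:4]>>FC(F)(F)c1cccc([C@@:9]23[N:2]=[N:10][C@@H:3]([N:8]=[N:1]2)[CH:4]=[CH:11]3)c1`

Each of the two reactions drawn here, read from left to right, is a Diels-Alder reaction of an azine with an alkyne.

In both reactions the azine is the same molecule: a six-membered ring of four nitrogen atoms and two carbon atoms, running C9, N2, N10, C3, N8, N1. C9 bears a phenyl ring with a trifluoromethyl group in the meta position, and C3 bears hydrogen. The partner in each reaction is a terminal alkyne, with C4 triple-bonded to C11 and hydrogen on C11. In the methyl member and the hydrogen member alike, two bonds form: C9-C11 and C3-C4. The alkyne thereby spans the azine ring from one ring carbon to the other. No bond is drawn as breaking. C9-N1, C9-N2, N8-C3 and N10-C3 drop to single bonds, N1-N8 and N2-N10 rise to double bonds, and C11-C4 drops to a double bond.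

The one group that is changed sits on C4, itself an atom of the new bond C3-C4. The methyl member has a methyl group there, so its alkyne is propyne; the hydrogen member has hydrogen there, so its alkyne is acetylene. Each product is a bicyclic compound with C9 and C3 as bridgeheads, joined by three bridges of two atoms each: N2 and N10, N1 and N8, C11 and C4. C9 retains its aryl group and C3 its hydrogen.

Which barrier is the lower is said only for gaps over 1.0 kcal/mol; the barriers are given at B3LYP-D3(BJ)/def2-SVP, in the gas phase, all of them; a barrier means, for both members, the height above the separated molecules; the geometries come from B3LYP-D3(BJ)/def2-SVP for both kinds of energy, the harmonic frequencies from the same level; the free energies are for 298.15 K, each molecule taken as an ideal gas at 1 atm; from two separated molecules a barrier in free energy also counts the free motion that is lost when the two move as one at the saddle point, which the electronic energy leaves out.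

In electronic energy the barrier is 14.3 kcal/mol for the methyl member and 14.1 kcal/mol for the hydrogen member; the gap, 0.2 kcal/mol, is too close to call.

The barriers in free energy are 26.4 kcal/mol for the methyl member and 25.2 kcal/mol for the hydrogen member: the two lie 1.2 kcal/mol apart, and the hydrogen member has the lower barrier.

Going from electronic energy to free energy, the barrier of the methyl member moves by +12.1 kcal/mol, that of the hydrogen member by +11.1 kcal/mol; taken as the hydrogen member's barrier less the methyl member's, the gap is -0.2 kcal/mol in electronic energy and -1.2 kcal/mol in free energy, a move of 1.0 kcal/mol.

With 150 pairs of 119 reactions of this class counted, the median size of a barrier's move is 13.5 kcal/mol, that of a gap's move 1.1 kcal/mol; 1.7 kcal/mol or less is the move of eight gaps in ten; the order that is called in electronic energy, in 74 pairs, stands in free energy in 43, is turned round in 1 and is too close to call in 30; this pair is one of those counted.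

Where a further pair of the class comes in, the gap in free energy is estimated as the gap in electronic energy, plus or minus 1.7 kcal/mol in eight cases of ten; a barrier by itself moves by 13.5 kcal/mol in the median, at least twice as far as a gap (1.1 kcal/mol); these numbers are on the change of the kind of energy alone, not on how true the harmonic treatment is.

With 1.0 kcal/mol, the move of this pair's gap lies within the allowance of 1.7 kcal/mol; too close to call in electronic energy, the pair's order is called in free energy: the hydrogen member has the lower barrier.

How often such an estimate holds was counted on some computed cases of the class; for further cases it may hold less often.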